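How high is the barrier of the step `C[CH:4]=[CH2:3].[H]/N=[C:8](\N)[N:9](C)C>>[H]/N=[C:8](\N)[CH2:3][CH:4](C)[N:9](C)C` in two kinds of calculation on one set of geometries, and what allowance does it give for a next step of its class? Sorted by what happens to the bonds, this step stands with steps that start from two molecules, from a public data set, recomputed alike, in which likewise a carbon-carbon bond forms, a carbon-nitrogen bond forms, a carbon-nitrogen bond breaks and a carbon-carbon double bond becomes a single bond. In the steps of one class the same bonds change and the same ones share an atom; the members have at most 10 non-hydrogen atoms. On the alkene side, the molecule is propene: C4 carries a methyl group and one hydrogen, and C3 is a methylene end with two hydrogens, joined to C4 by the double bond. The other molecule is a guanidine. Its central carbon C8 carries three nitrogens: an imine nitrogen with its hydrogen, an amino group, and N9. Besides its bond to C8, N9 bears two methyl groups, and these make it a dimethylamino nitrogen. Two bonds form: C8-C3 joins the guanidine carbon to the methylene end of propene, and N9-C4 joins the dimethylamino nitrogen to the carbon that bears the methyl group. N9-C8 breaks, and C4-C3 drops to a single bond. The reacting atoms C8, C3, C4 and N9 form a ring of four atoms at the saddle point. The product is an amidine: C8 now bears the methylene C3 in place of N9, and C4 bears N9 beside its methyl group and hydrogen. Both barriers are electronic energies in the gas phase, counted from the separated molecules, on geometries from B3LYP-D3(BJ)/def2-SVP. 57.4 kcal/mol at B3LYP-D3(BJ)/def2-SVP, 60.5 kcal/mol at ωB97M-V/def2-TZVP: this step's barrier moves by +3.1 kcal/mol between the two. In its class, 217 steps computed alike, the same change comes to +3.7 kcal/mol in the median and to between +2.1 kcal/mol and +5.5 kcal/mol in eight of ten: this step lies inside that span. An estimate for a next step of the class computed alike: its barrier at B3LYP-D3(BJ)/def2-SVP and the class's median on top, 1.8 kcal/mol either way, for the barrier at ωB97M-V/def2-TZVP; eight of ten or more of the counted steps bear that out. This step's own barriers, 57.4 kcal/mol at B3LYP-D3(BJ)/def2-SVP and 60.5 kcal/mol at ωB97M-V/def2-TZVP, differ by 3.1 kcal/mol; adding the median gives 61.1 kcal/mol and leaves 0.6 kcal/mol: within the allowance. The 217 steps counted include this step.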